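What is "the barrier" of this reaction, when one saddle point can be quoted as so many numbers?

Let us start from the structures. The reaction as drawn is `FC(F)(F)/[CH:8]=[CH:6]/[CH:1]=[CH2:7].O=[N+]([O-])[C:3]1=[CH:9]CCC1>>O=[N+]([O-])[C@:3]12CCC[C@H:9]1[C@@H:8](C(F)(F)F)[CH:6]=[CH:1][CH2:7]2`. In the ring molecule, the nitro group sits on C3, a carbon of the five-membered ring, and C9, its partner in the ring's double bond, carries a hydrogen. In the open chain, the trifluoromethyl group sits on C8, and C7 at the other end is a methylene end. C7-C3 forms, C8-C9 forms, and a new six-membered ring closes. C3-C9 drops to a single bond, C7-C1 drops to a single bond, C6-C8 drops to a single bond, and C1-C6 rises to a double bond.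

As drawn, from left to right, this step is a Diels-Alder reaction. The ring that holds the reacting double bond sits under the diene's two inner atoms, and the group on that ring's reacting carbon points away from them.

How high is the saddle point above the two molecules? And what becomes of that number when the kind of energy, the level or the medium is changed?

We need a convention for the answer: energies are given in electronic energy at ωB97M-V/def2-TZVP//B3LYP-D3(BJ)/def2-SVP in the gas phase and a barrier is counted from the separated molecules, unless something else is named. The calculation finds a 16.7 kcal/mol barrier at ωB97M-V/def2-TZVP//B3LYP-D3(BJ)/def2-SVP in the gas phase, in electronic energy, above the separated molecules. With zero-point energy counted, next comes an 18.8 kcal/mol barrier at ωB97M-V/def2-TZVP//B3LYP-D3(BJ)/def2-SVP in the gas phase, in electronic energy with zero-point energy, above the separated molecules.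

The enthalpy of activation is the difference in enthalpy between the saddle point and the separated starting molecules.

For the enthalpy, the computed value is a 17.8 kcal/mol barrier at ωB97M-V/def2-TZVP//B3LYP-D3(BJ)/def2-SVP in the gas phase, in enthalpy, above the separated molecules. Free energy brings a 33.4 kcal/mol barrier at ωB97M-V/def2-TZVP//B3LYP-D3(BJ)/def2-SVP in the gas phase, in free energy (harmonic, 1 atm), above the separated molecules. With the low modes treated after Grimme, the figure is a 33.8 kcal/mol barrier at ωB97M-V/def2-TZVP//B3LYP-D3(BJ)/def2-SVP in the gas phase, in free energy (low modes after Grimme, 1 atm), above the separated molecules. The standard state is the next choice, and here we find a 31.6 kcal/mol barrier at ωB97M-V/def2-TZVP//B3LYP-D3(BJ)/def2-SVP in the gas phase, in free energy (harmonic, 1 M), above the separated molecules beside a 31.9 kcal/mol barrier at ωB97M-V/def2-TZVP//B3LYP-D3(BJ)/def2-SVP in the gas phase, in free energy (low modes after Grimme, 1 M), above the separated molecules.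

Now keep the geometries and vary the level. On the geometries optimised at B3LYP-D3(BJ)/def2-SVP, the saddle point's and those of the minima on both sides, the barrier in electronic energy above the separated molecules in the gas phase comes to 8.4 kcal/mol at B3LYP-D3(BJ)/def2-SVP, 21.7 kcal/mol at B3LYP/6-31G(d), 13.1 kcal/mol at M06-2X/6-311+G(d,p), 15.9 kcal/mol at ωB97X-D/6-311+G(d,p) and 16.7 kcal/mol at ωB97M-V/def2-TZVP. Each of these can be held against the level of the geometry. Set against B3LYP-D3(BJ)/def2-SVP, B3LYP/6-31G(d)//B3LYP-D3(BJ)/def2-SVP raises the barrier, counted from the separated molecules, by 13.3 kcal/mol; both barriers are in electronic energy in the gas phase. Likewise, set against B3LYP-D3(BJ)/def2-SVP, M06-2X/6-311+G(d,p)//B3LYP-D3(BJ)/def2-SVP raises the barrier, counted from the separated molecules, by 4.7 kcal/mol; both barriers are in electronic energy in the gas phase. In the same way, set against B3LYP-D3(BJ)/def2-SVP, ωB97X-D/6-311+G(d,p)//B3LYP-D3(BJ)/def2-SVP raises the barrier, counted from the separated molecules, by 7.5 kcal/mol; both barriers are in electronic energy in the gas phase.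

What remains is the medium. For acetonitrile, at B3LYP-D3(BJ)/def2-SVP, in electronic energy, a conductor-like polarizable continuum model of acetonitrile in place of the gas phase raises the barrier, counted from the separated molecules, by 1.2 kcal/mol. Beside that, at B3LYP-D3(BJ)/def2-SVP, in electronic energy, the SMD (solvation model based on density) continuum model of acetonitrile in place of the gas phase raises the barrier, counted from the separated molecules, by 1.6 kcal/mol. For toluene, at B3LYP-D3(BJ)/def2-SVP, in electronic energy, a conductor-like polarizable continuum model of toluene in place of the gas phase moves the barrier, counted from the separated molecules, by 0.7 kcal/mol: the two values count as about the same. Beside that, at B3LYP-D3(BJ)/def2-SVP, in electronic energy, the SMD (solvation model based on density) continuum model of toluene in place of the gas phase raises the barrier, counted from the separated molecules, by 1.9 kcal/mol.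

Where does the step lead? The computed path shows a -41.3 kcal/mol reaction energy at B3LYP-D3(BJ)/def2-SVP in the gas phase, in electronic energy, between the minima at the two ends of the path. The calculation ends on a -45.3 kcal/mol reaction energy at ωB97M-V/def2-TZVP//B3LYP-D3(BJ)/def2-SVP in the gas phase, in electronic energy, between the minima at the two ends of the path.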